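What does a reader see first in `CS(=O)(=O)/[CH:4]=[CH:8]/COC/[CH:5]=[CH:1]/[CH:7]=[CH2:2]`? The forecaster thought at once of an intramolecular cycloaddition. The four carbons C5, C1, C7 and C2 make up a diene. C2 is its unsubstituted end, and C5 carries the methylene group that starts the ether chain. C4 and C8 share a double bond, with the methylsulfonyl group on C4 and the other end of the ether chain on C8. In the product `CS(=O)(=O)[C@H:4]1[CH2:2][CH:7]=[CH:1][C@@H:5]2COC[C@@H:8]21` C2-C4 is a new bond and C5-C8 is a new bond. The oxygen-containing ring of the product has five members and the carbon ring has six, and the path in question is the cis one.

Which new bond would be the shorter one at the saddle point? The forecaster reasoned that the sulfonyl group on C4 should pull electrons away, so that C8 would be the end that the diene attacks. It reasoned further that the chain should keep C5 and C8 close to each other, whereas C2 would have to swing round to reach C4. It therefore expected an uneven saddle point, with C5-C8 the shorter contact and C2-C4 the longer one.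

How high would the climb be? The forecaster judged that the sulfonyl group should make this a normally activated case. It thought that the chain would spare the cost of bringing two molecules together, but that the flexible ether link and the turning of the diene into its reactive form would cost something. It also expected the substituent on C5 to slow the bond made there. With one bond advanced and the other still long, the forecaster pictured a transition state that would be central overall.

What has to be known before any of this can be weighed? To begin with, that the stationary point is a true saddle point: the optimised structure has a single imaginary frequency of 432i cm-1. Next come the two contacts. The calculation finds a C2-C4 distance of 2.30 Å at the transition state. On this distance, the forecast of 2.45 Å for C2-C4 came out 0.15 Å too long, which counts as a hit. The other contact, the one bridged by the ether chain, appears as a C5-C8 distance of 2.22 Å. The forecast of 2.15 Å for C5-C8 came out 0.07 Å too short, which counts as a hit.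

Lengths alone do not tell how much bonding there is. A convention is needed for that: bond orders are Wiberg bond orders in the IAO basis and charges are IAO charges, at B3LYP-D3(BJ)/def2-SVP. By that count, the bond order of C2-C4 at the transition state, 0.34, and that of C5-C8, 0.34, are about the same. Does the motion over the saddle point belong to one contact alone? Here of the stretching of the two forming bonds in the imaginary mode, C2-C4 makes up 56%, and of the stretching of the two forming bonds in the imaginary mode, C5-C8 makes up 44%. The whole set of changing bonds yields a synchronicity of 0.99 at the transition state, and along the path the bonds change in one stage.

Where on the way from reactant to product does the saddle point lie? Computed against the full change, on average the two forming bonds stand at 34% of their change in bond order at the transition state. As to the position, the blind forecast that the transition state would be central does not hold: the saddle point is early.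

Only the height remains, and an energy needs its terms stated: unless something else is named, an energy here is an electronic energy at ωB97M-V/def2-TZVP on geometries from B3LYP-D3(BJ)/def2-SVP in the gas phase, and a barrier is counted from the minimum at the reactant end of the path. How much does ring closure give back? Between the two minima lies a -43.2 kcal/mol reaction energy in electronic energy between the minima at the two ends of the path at ωB97M-V/def2-TZVP//B3LYP-D3(BJ)/def2-SVP in the gas phase. The climb itself comes out as a 19.2 kcal/mol barrier in electronic energy above the minimum at the reactant end of the path at ωB97M-V/def2-TZVP//B3LYP-D3(BJ)/def2-SVP in the gas phase. Set against that number, the blind forecast of 22.0 kcal/mol for the barrier in electronic energy above the minimum at the reactant end of the path at ωB97M-V/def2-TZVP//B3LYP-D3(BJ)/def2-SVP in the gas phase came out 2.8 kcal/mol too high.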